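Let us start with what the forecaster has on the board and what it lacks. It has the two drawn reactants, the product, the list of bonds that change, the level and the medium. It has no number from any calculation. The whole reaction as drawn is `[CH:3]#[N+:6][NH-:2].COC[C:5](C(=O)OC)=[CH2:7]>>COC[C@:5]1(C(=O)OC)[CH:3]=[N:6][NH:2][CH2:7]1`, and partner A is `[CH:3]#[N+:6][NH-:2]`, which bears N2, C3 and N6, and partner B is `[CH2:7]=[C:5](COC)C(=O)OC`, which bears C5 and C7.

We can read the drawing ourselves. Partner A is a chain of three heavy atoms, C3, N6 and N2, with a formal positive charge on N6 and a formal negative charge on N2. Partner B carries a methylene end, C7, and a carbon, C5, that bears both the ester group and the methoxymethyl group. C3-C5 forms and N2-C7 forms, so a ring of five atoms closes, and C5 ends up with four carbon neighbours in the product.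

Now the reasoning from the structures alone. The forecaster reasoned that the ester group pulls density away from the methylene end, and it reasoned that the anionic nitrogen is the nucleophilic end of partner A. It expected the contact between nitrogen and the methylene carbon to be the tighter of the two at the saddle point. The forecaster thought that the other contact would stay longer, since that carbon already carries two groups and would be slow to pyramidalise. On the height of the climb, the forecaster argued that a reactive three-atom partner with a small frontier gap toward the alkene should meet no great obstacle. It expected the fully substituted carbon and some loss of conjugation of the ester group to add to the cost, and it expected that counting from the complex would add the complexation energy back. With both contacts still long and partner A still close to linear, the forecaster concluded that the saddle point should come early.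

We turn to the computed geometry, where the reacting atoms form a ring of five atoms. For the carbon-carbon contact the optimised structure has a C3-C5 distance of 2.41 Å at the transition state. The forecast of 2.40 Å for C3-C5 is 0.01 Å shorter than the calculated value and counts as a hit. For comparison along the same bond, we find a C3-C5 distance of 1.53 Å at the product end of the path.

The nitrogen-carbon contact comes next, with an N2-C7 distance of 2.27 Å at the transition state. On this length, the forecast of 2.20 Å for N2-C7 is 0.07 Å shorter than the calculated value and counts as a hit. At the far side this bond shows an N2-C7 distance of 1.47 Å at the product end of the path.

How far have the bonds come in electronic terms? A convention before we answer: bond orders are Wiberg bond orders in the IAO basis and charges are IAO charges, at B3LYP-D3(BJ)/def2-SVP. In those terms C3-C5 stands at 21% of its change in bond order at the transition state, and N2-C7 stands at 28% of its change in bond order. Across the pair, the two forming bonds have made 25% of their change in bond order on average. As for where the saddle point lies, the blind forecast that the transition state would be early holds: the transition state is early.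

Charge has moved between the fragments as well: partner A has given up 0.10 e of charge at the transition state, and partner B has taken up 0.10 e of charge at the transition state.

That leaves the energy. We fix the convention once: the level is ωB97M-V/def2-TZVP//B3LYP-D3(BJ)/def2-SVP in the gas phase and the energies are given in electronic energy, unless something else is named; a barrier is counted from the complex of the two partners. The reaction as a whole has a reaction energy in electronic energy between the minima at the two ends of the path at ωB97M-V/def2-TZVP//B3LYP-D3(BJ)/def2-SVP in the gas phase that comes to -60.5 kcal/mol. For the climb itself the calculation finds a 9.5 kcal/mol barrier in electronic energy above the complex of the two partners at ωB97M-V/def2-TZVP//B3LYP-D3(BJ)/def2-SVP in the gas phase. Set against that number, the blind forecast of 12.0 kcal/mol for the barrier in electronic energy above the complex of the two partners at ωB97M-V/def2-TZVP//B3LYP-D3(BJ)/def2-SVP in the gas phase lies 2.5 kcal/mol over the calculated value.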